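`C=C(N=[N+:6]=[N-:3])[C-:7]=[NH2+:1]`

One bond has to be made in this step: C7-N3 forms, and no bond of the drawn skeleton is broken. In the reactant `C=C(N=[N+:6]=[N-:3])[C-:7]=[NH2+:1]` the atom C7 carries a formal negative charge and is drawn with a double bond to the positively charged nitrogen N1. The atom N3 is the terminal, negatively charged nitrogen of the azide group, drawn with a double bond to the positively charged N6. Both C7 and the azide group are attached to the same carbon, the one that also bears the methylene end, so joining C7 to N3 closes a ring. At the saddle point the reacting atoms form a ring of five atoms. In the product `C=C1N=[N:6][N:3]=[C:7]1[NH2:1]` all formal charges are gone. C7-N1 drops to a single bond and leaves an amino group on the ring; N6-N3 drops to a single bond as well.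

How high is the barrier to this closure, and how much energy separates the two ends of the path? For the energies a convention is needed: the level is B3LYP-D3(BJ)/def2-SVP in the gas phase and the energies are given in electronic energy, unless something else is named; a barrier is counted from the minimum at the reactant end of the path. For the geometry's own level the calculation gives a barrier of 17.8 kcal/mol in electronic energy above the minimum at the reactant end of the path at B3LYP-D3(BJ)/def2-SVP in the gas phase. For the change across the step it gives a reaction energy of -42.1 kcal/mol in electronic energy between the minima at the two ends of the path at B3LYP-D3(BJ)/def2-SVP in the gas phase.

How does the number move when the level changes while the structures are kept? The same functional is taken next with its dispersion term removed, and the calculation then gives a barrier of 18.4 kcal/mol in electronic energy above the minimum at the reactant end of the path at B3LYP/def2-SVP//B3LYP-D3(BJ)/def2-SVP in the gas phase. For the ring closure itself it gives a reaction energy of -41.6 kcal/mol in electronic energy between the minima at the two ends of the path at B3LYP/def2-SVP//B3LYP-D3(BJ)/def2-SVP in the gas phase. As for the term by itself, at B3LYP-D3(BJ)/def2-SVP, in electronic energy, the D3(BJ) dispersion term moves the barrier, counted from the minimum at the reactant end of the path, by 0.6 kcal/mol, which counts as about the same.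

The remaining level changes both the functional and the basis set. There the calculation gives a barrier of 21.5 kcal/mol in electronic energy above the minimum at the reactant end of the path at M06-2X/def2-TZVP//B3LYP-D3(BJ)/def2-SVP in the gas phase, and beside it a reaction energy of -45.5 kcal/mol in electronic energy between the minima at the two ends of the path at M06-2X/def2-TZVP//B3LYP-D3(BJ)/def2-SVP in the gas phase. Set against the starting value, going from B3LYP-D3(BJ)/def2-SVP to M06-2X/def2-TZVP//B3LYP-D3(BJ)/def2-SVP, in electronic energy in the gas phase, raises the barrier, counted from the minimum at the reactant end of the path, by 3.7 kcal/mol.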